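Given `C=[C:8]1[C-:7](C)[C@@H:3](C)[NH2+:4]1>>C=[C:8](/[C:7](C)=[CH:3]\C)[NH2:4]`, what has to happen to the bonds N4-C3 and C7-C3 in this step, and how high is its barrier?

A carbon-nitrogen bond breaks and a carbon-carbon single bond becomes a double bond: this pattern the step shares with the other members of its class, steps that start from one molecule, all from a public data set, all recomputed at one level. For the class it counts which bonds change and which of them share an atom, nothing else in the molecule; no member has more than 10 non-hydrogen atoms.

The reactant is a four-membered ring built from one nitrogen atom and three carbon atoms, and it is drawn with two formal charges of opposite sign. N4 is the ring nitrogen: it bears two hydrogens and the positive formal charge, and it is bonded within the ring to C3 and C8. C7 lies across the ring from N4 and bears the negative formal charge; its three bonds go to C3, to C8 and to a methyl group, and it bears no hydrogen. C3 is the stereocentre of the reactant, with one hydrogen and one methyl group beside its ring bonds to N4 and C7. C8 bears no hydrogen either: its third partner, beside N4 and C7, is an exocyclic methylene carbon, held by a double bond. In the step, N4-C3 breaks and the ring opens, and C7-C3 rises to a double bond. The product is a neutral open-chain diene: N4 is now an amino group on C8, C3 bears its hydrogen and methyl group on the new double bond, and C7 bears its methyl group there, with C8 and the methyl group of C3 drawn cis across that double bond.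

Measured from the minimum at the reactant end of the path, the two barriers share one level, B3LYP-D3(BJ)/def2-SVP, which also gave geometries and harmonic frequencies; the gas counts as ideal, 1 atm, 298.15 K; in this class one molecule passes through the saddle point. Zero-point energy, thermal enthalpy and entropy all change on the way up; the first two changes, and minus the temperature times the third, make the electronic barrier a free energy of activation. This step has an electronic barrier of 9.2 kcal/mol; in free energy it stands at 8.4 kcal/mol: a correction of -0.8 kcal/mol. 74 of this class's steps give a median correction of -1.0 kcal/mol; their middle four fifths span -1.6 kcal/mol to -0.5 kcal/mol; the step told here lies inside that range. An estimate for a further step of the class: its electronic barrier with 1.0 kcal/mol taken off, give or take 0.6 kcal/mol; at least four counted steps in five bear that out. On this step the rule predicts 8.2 kcal/mol, the calculation finds 8.4 kcal/mol, 0.2 kcal/mol away, inside the margin.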